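`c1ccc([N+:6](=[CH2:2])[O-:7])cc1.c1cc([C:4]#[CH:3])ccn1`

Five atoms form the ring in which the bonds change: C2, N6 and O7 of `[CH2:2]=[N+:6]([O-:7])c1ccccc1`, and C3 and C4 of `[CH:3]#[C:4]c1ccncc1`. C2 is a methylene end joined to N6, and N6 carries the phenyl ring and O7. C3 is the terminal carbon of the triple bond, and C4 carries the pyridine ring. What has to be known at the outset? Which atom meets which. C2 and O7 each need a partner from the pair C3 and C4, and that pair can be taken in two ways.

The substituted carbon at carbon path joins C2 to C4 and O7 to C3: `c1ccc([N+:6](=[CH2:2])[O-:7])cc1.c1cc([C:4]#[CH:3])ccn1>>c1ccc([N:6]2[CH2:2][C:4](c3ccncc3)=[CH:3][O:7]2)cc1`. The substituted carbon at oxygen path joins C2 to C3 and O7 to C4: `c1ccc([N+:6](=[CH2:2])[O-:7])cc1.c1cc([C:4]#[CH:3])ccn1>>c1ccc([N:6]2[CH2:2][CH:3]=[C:4](c3ccncc3)[O:7]2)cc1`. On either path two bonds form, C2-N6 drops to a single bond, and the triple bond between C3 and C4 becomes a double bond. Both products hold a five-membered ring with N6 bonded to O7. They differ in whether the carbon bearing the pyridine ring is bonded to C2 or to O7.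

Two questions stay open. Where do the new bonds stand at each transition state? And how high is each barrier? Neither can be read off the drawings, and each needs a computed number.

Begin with the distances. The transition state of the first path has C2-C4 at 2.28 Å and O7-C3 at 2.02 Å at the transition state of the substituted carbon at carbon path. The second path, in the calculation, has C2-C3 at 2.15 Å and O7-C4 at 2.34 Å at the transition state of the substituted carbon at oxygen path. A pair of distances leaves open how much of each bond already exists, and a sceptic wants a second measure for that. Here the bond orders are of Wiberg's kind, in the IAO basis, at B3LYP-D3(BJ)/def2-SVP. Taking the paths in turn, on average the two forming bonds stand at 30% of their change in bond order at the transition state of the substituted carbon at carbon path. Next, on average the two forming bonds stand at 27% of their change in bond order at the transition state of the substituted carbon at oxygen path.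

Energies now enter, with one convention: the setting, unless another is named: electronic energy, ωB97M-V/def2-TZVP//B3LYP-D3(BJ)/def2-SVP, the gas phase, with a barrier measured from the separated molecules. Both paths start from the same two molecules, and the calculation finds that the barrier in electronic energy above the separated molecules at ωB97M-V/def2-TZVP//B3LYP-D3(BJ)/def2-SVP in the gas phase on the substituted carbon at oxygen path, 8.6 kcal/mol, and that on the substituted carbon at carbon path, 9.4 kcal/mol, are about the same. Can these two barriers be told apart? The barrier in electronic energy above the separated molecules at ωB97M-V/def2-TZVP//B3LYP-D3(BJ)/def2-SVP in the gas phase of the substituted carbon at carbon path and that of the substituted carbon at oxygen path lie 0.8 kcal/mol apart, which counts as about the same. The substituted carbon at oxygen path and the substituted carbon at carbon path lie too close to name a winner.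

What, then, differs between the two transition states? Is it the amount of bond-making? The mean share of their change in bond order that the two forming bonds have made at the transition state of the substituted carbon at oxygen path, 27%, and that at the transition state of the substituted carbon at carbon path, 30%, are about the same. Is it the place on the path? Here the transition state is early in both paths. Is it the balance between the two new bonds? The synchronicity at the transition state of the substituted carbon at carbon path, 0.93, is larger than that at the transition state of the substituted carbon at oxygen path, 0.70. Which new bond has come further on each path? O7-C3 and C2-C4 are about equally far along at the transition state of the substituted carbon at carbon path. C2-C3 is further along than O7-C4 at the transition state of the substituted carbon at oxygen path.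

Two checks remain. What do the two ring products come to, measured against the starting molecules? The reaction energy in electronic energy between the separate, relaxed molecules of the two sides at ωB97M-V/def2-TZVP//B3LYP-D3(BJ)/def2-SVP in the gas phase on the substituted carbon at oxygen path, -54.9 kcal/mol, and that on the substituted carbon at carbon path, -54.2 kcal/mol, are about the same. And what do the barriers come to at the level that supplied the geometries? The barrier in electronic energy above the separated molecules at B3LYP-D3(BJ)/def2-SVP in the gas phase on the substituted carbon at oxygen path, 2.7 kcal/mol, is lower than that on the substituted carbon at carbon path, 4.7 kcal/mol.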